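We put the molecule on the board: `Cc1cc[cH:6][c:8]([NH:2][C:5]([c:3]2c(C)c3cc(S(=O)(=O)N4C[C@@H](C)C[C@H](C)C4)ccc3[o:4]2)=[O:7])c1C`. We begin at the far end, at a saturated six-membered ring that carries a pair of methyl groups and whose nitrogen is bonded to a sulfonyl group. That sulfur sits on the benzene half of a benzofuran. We cross to the furan half, where one ring carbon bears a methyl group and its neighbour C3, bonded to the ring oxygen O4, carries the carbonyl carbon C5 with its oxygen O7. From C5 we step to N2, which holds H2 and the aryl carbon C8. That aryl ring has the ring carbon C6 on one flank of C8 and a methyl-bearing carbon on the other, with a second methyl group on the next ring carbon along.

What happens here is a rotation about the carbon-nitrogen bond in an N-aryl amide. The bond C5-N2 carries C3 and O7 at its carbon end, and H2 and C8 at its nitrogen end. The origin of the coordinates and energies is the neural network potential OrbMol v2. The drawing leaves us several questions. Which group faces O7 at each end of the motion? Does N2 stay level or fold on the way over? Does H2 stay near O4? Does the aryl ring hold still while C5-N2 turns? Does the carbonyl keep in line with the furan ring? How high is the top?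

We take the two ends first. In the starting form C8 stands on the side of O7, and in the final form H2 does. In the starting form the torsion O7-C5-N2-H2 is about -170°, at the top of the barrier 71°, in the final form about 5°. In the starting form the dihedral angle O7-C5-N2-C8 is about -5°, at the top of the barrier -62°, in the final form about -160°. At the top of the barrier C8 and H2 straddle the carbonyl plane and lean toward O7.

Now we read the bonds at the centre of the board. C5-N2 reads 1.43 Å at the top of the barrier, against 1.36 Å in the starting form and 1.37 Å in the final form, and C5-C3 passes from 1.48 Å in the starting form to 1.47 Å at the top of the barrier and to 1.48 Å in the final form. The total of the bond angles around N2 goes from 359° in the starting form to about 340° at the top of the barrier and to 358° in the final form. The distance H2···O4 is 2.2 Å in the starting form, 3.3 Å at the top of the barrier and 3.8 Å in the final form. OrbMol v2 was trained to match ωB97M-V/def2-TZVPD.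

We walk outward to the ring substituents. C8-N2 turns as well on the way: the twist about C8-N2 (zero when flat) moves from about 60° through about 30° at the top of the barrier to about 40°. The tilt about C5-C3, counted from flat, moves from about 0° through about 0° at the top of the barrier to about 30°. Only one of the two paths over the top was followed.

We turn to the energies. Counting starts at the starting form, in gas-phase electronic energy. On the board we write a barrier of 17.5 kcal/mol. The path started from one initial conformer. Beside it we write a return barrier of 13.8 kcal/mol. The end lies 3.7 kcal/mol above the start.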